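Two bonds have to be made in `C/[N:3]=[N+:4](\C)[N-:8]C(=O)C(F)(F)F.C1C[CH:5]=[CH:6]O1>>C[N:3]1[N:4](C)[N:8](C(=O)C(F)(F)F)[C@H:5]2CCO[C@@H:6]12`: N3-C6 and N8-C5. Nothing in the drawing is broken outright, while N3-N4 drops to a single bond and C6-C5 drops to a single bond.

As drawn, from left to right, this step is a 1,3-dipolar cycloaddition of an azimine to an alkene.

The dipole is `C/[N:3]=[N+:4](\C)[N-:8]C(=O)C(F)(F)F`, a chain of three nitrogen atoms. N3 carries a methyl group and is doubly bonded to N4. N4 carries the formal positive charge and a second methyl group. N8 carries the formal negative charge and the trifluoroacetyl group. The alkene is `C1C[CH:5]=[CH:6]O1`, a five-membered ring that holds one oxygen atom. C6 is the alkene carbon bonded to that oxygen, and C5 is the alkene carbon bonded to a methylene end of the ring. The two ends of the nitrogen chain are thus joined to the two alkene carbons, N3 to C6 and N8 to C5. The product is `C[N:3]1[N:4](C)[N:8](C(=O)C(F)(F)F)[C@H:5]2CCO[C@@H:6]12`, which holds two five-membered rings fused to each other. They share the bond C6-C5, and all three nitrogen atoms lie in one of them. The drawn product carries no formal charge. The path followed here passes through the exo transition state.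

What the drawing leaves open is how high the path climbs and where along it the transition state stands. For the energies that now enter, the level is B3LYP-D3(BJ)/def2-SVP in the gas phase and the energies are given in electronic energy, unless something else is named; a barrier is counted from the complex of the two partners. The bond orders are of Wiberg's kind, in the IAO basis. Along the path the bonds change in one stage.

The pairs to look at are N3 with C6 and N8 with C5: at 26% of the stretch of the path in which the bonds change the electronic energy at B3LYP-D3(BJ)/def2-SVP in the gas phase is 12.2 kcal/mol above the complex of the two partners, with N3-C6 at 2.36 Å (bond order 0.15), N8-C5 at 2.44 Å (0.12).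

Where does the transition state lie? The transition state comes at 50% of the stretch of the path in which the bonds change, and judged by how far the bond changes have come, the transition state is early.

What lengths and bond orders do N3-C6 and N8-C5 have at that point? At 50% of the stretch of the path in which the bonds change the electronic energy at B3LYP-D3(BJ)/def2-SVP in the gas phase is 15.7 kcal/mol above the complex of the two partners, with N3-C6 at 2.06 Å (bond order 0.39), N8-C5 at 2.21 Å (0.31).

How high is the barrier? The calculation gives a barrier of 15.7 kcal/mol in electronic energy above the complex of the two partners at B3LYP-D3(BJ)/def2-SVP in the gas phase. Beside it stands a barrier of 22.0 kcal/mol in electronic energy above the complex of the two partners at ωB97M-V/def2-TZVP//B3LYP-D3(BJ)/def2-SVP in the gas phase.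

Then N3-C6 and N8-C5 once more: at 97% of the stretch of the path in which the bonds change the electronic energy at B3LYP-D3(BJ)/def2-SVP in the gas phase is 16.1 kcal/mol below the complex of the two partners, with N3-C6 at 1.49 Å (bond order 0.95), N8-C5 at 1.69 Å (0.84). At 97% of that stretch the path is not yet at its end: the energy there lies 13.5 kcal/mol above the minimum at the product end of the path. The step has a reaction energy in electronic energy between the minima at the two ends of the path at B3LYP-D3(BJ)/def2-SVP in the gas phase that comes to -29.6 kcal/mol.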